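`C/[N+:8]([CH2-:9])=[CH:5]\C#N.CN(C)C(=O)[CH:2]=[CH2:6]`

The molecule `[CH2-:9]/[N+:8](C)=[CH:5]/C#N` carries a cyano group on C5 and a methyl group on N8, and C9 is a methylene end. This molecule is the same in both reactions. Its partner is an alkene with a methylene end at C6 and one group on C2: dimethylcarbamoyl in `C=CC(=O)N(C)C`, methyl in `C=CC`. The dimethylcarbamoyl member runs as `C/[N+:8]([CH2-:9])=[CH:5]\C#N.CN(C)C(=O)[CH:2]=[CH2:6]>>CN(C)C(=O)[C@@H:2]1[C@H:5](C#N)[N:8](C)[CH2:9][CH2:6]1`, the methyl member as `C/[N+:8]([CH2-:9])=[CH:5]\C#N.C[CH:2]=[CH2:6]>>C[N:8]1[CH2:9][CH2:6][C@H:2](C)[C@@H:5]1C#N`. Two bonds form, C5-C2 and C9-C6. The group that varies therefore sits directly on an atom that gains a bond, and C6, the reacting atom next to it, carries only hydrogens.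

Two questions are open. What does this exchange of groups do to the barrier? And what happens to each of the two new bonds at the transition state?

A word on the energies: unless something else is named, an energy here is an electronic energy at ωB97M-V/def2-TZVP on geometries from B3LYP-D3(BJ)/def2-SVP in the gas phase, and a barrier is counted from the separated molecules. In the calculation, from the methyl member to the dimethylcarbamoyl member the barrier in electronic energy above the separated molecules at ωB97M-V/def2-TZVP//B3LYP-D3(BJ)/def2-SVP in the gas phase goes down by 10.5 kcal/mol, from 3.1 kcal/mol to -7.4 kcal/mol. For the same pair at the level of the geometries, the barrier in electronic energy above the separated molecules at B3LYP-D3(BJ)/def2-SVP in the gas phase for the methyl member, -0.3 kcal/mol, is higher than that for the dimethylcarbamoyl member, -12.3 kcal/mol.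

The bond to ask about next is the one that ends on the atom bearing the group. In the optimised structures, C5-C2 at the transition state of the dimethylcarbamoyl member, 2.60 Å, is longer than that bond at the transition state of the methyl member, 2.49 Å. At the methylene end, C9-C6 at the transition state of the methyl member, 2.31 Å, is longer than that bond at the transition state of the dimethylcarbamoyl member, 2.26 Å. Within each structure, the two distances stand like this: C5-C2 at the transition state of the dimethylcarbamoyl member, 2.60 Å, is longer than C9-C6, 2.26 Å, while C9-C6 at the transition state of the methyl member, 2.31 Å, is shorter than C5-C2, 2.49 Å.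

How far have these bonds come in electronic terms? Here the measure is bond order: the bond orders are of Wiberg's kind, in the IAO basis, at B3LYP-D3(BJ)/def2-SVP. Computed for each member, on average the two forming bonds stand at 23% of their change in bond order at the transition state of the dimethylcarbamoyl member, and on average the two forming bonds stand at 28% of their change in bond order at the transition state of the methyl member. The transition state is early in both members.

How evenly do the two bonds change within each member? The synchronicity at the transition state of the dimethylcarbamoyl member, 0.72, is smaller than that at the transition state of the methyl member, 0.89.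

Where does the step end? The products are `CN(C)C(=O)[C@H]1CCN(C)[C@H]1C#N` and `C[C@H]1CCN(C)[C@H]1C#N`. The reaction energy in electronic energy between the separate, relaxed molecules of the two sides at ωB97M-V/def2-TZVP//B3LYP-D3(BJ)/def2-SVP in the gas phase for the methyl member, -63.6 kcal/mol, and that for the dimethylcarbamoyl member, -63.3 kcal/mol, are about the same.

Does the C5-C2 distance at the transition state go along with the barrier here?

In this pair the lower barrier in electronic energy above the separated molecules at ωB97M-V/def2-TZVP//B3LYP-D3(BJ)/def2-SVP in the gas phase goes with the longer C5-C2 distance at the transition state.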